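`F[B-:1](F)([CH2:2][CH:3]=[CH2:8])[N+:6](Cc1ccccc1)=[CH2:7]>>F[B:1](F)[N:6](Cc1ccccc1)[CH2:7][CH2:8][CH:3]=[CH2:2]`

`COC(=O)C[N+:6]([B-:1](F)(F)[CH2:2][CH:3]=[CH2:8])=[CH2:7]>>COC(=O)C[N:6]([B:1](F)F)[CH2:7][CH2:8][CH:3]=[CH2:2]`

As drawn, from left to right, either reaction is a transfer of the allyl group from boron to the imine carbon within the adduct of an allylborane with an imine, over a ring of six, giving an aminoborane.

Same in both reactions: boron B1 carries two fluorines and an allyl group, attached through C2, with C3 next along and the double bond C3-C8 at the other end of the group. B1 is also bonded to N6, and N6 is double-bonded to the methylene carbon C7. As drawn, B1 has the formal minus charge and N6 the formal plus. Bond changes, same for both members: C8-C7 forms and C2-B1 breaks in the same step. C3-C2 rises to a double bond, C8-C3 drops to a single bond, and N6-C7 drops to a single bond. B1 and N6 stay joined, drawn with a single line on each side of the arrow.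

The one changed group stands on N6, a ring atom, and the group itself lies outside the ring. The benzyl member has a methylene there carrying a phenyl ring; the (methoxycarbonyl)methyl member has a methylene carrying a methyl ester. The neighbours of N6 in the ring are C7, where the new bond forms, and B1, where the old one breaks.

Each product is a neutral aminoborane. B1 keeps its two fluorines and N6. N6 holds B1, the changed group and C7, and from C7 a chain runs through C8 to C3, which ends in the terminal double bond C3-C2.

Two barriers that lie 1.0 kcal/mol or less apart count as too close to call; the geometries come from B3LYP-D3(BJ)/def2-SVP for both kinds of energy, the harmonic frequencies from the same level; all barriers here come from one level, B3LYP-D3(BJ)/def2-SVP, in the gas phase; both members' barriers are counted from the reactant at its lowest located minimum; the free energies are for 298.15 K, each molecule taken as an ideal gas at 1 atm. Each member's transition state is a boat; the chair paths are not compared here. The barriers in electronic energy are 12.8 kcal/mol for the benzyl member and 10.6 kcal/mol for the (methoxycarbonyl)methyl member; the gap is 2.2 kcal/mol, and the lower barrier is the (methoxycarbonyl)methyl member's. The benzyl member's barrier stands at 13.9 kcal/mol and the (methoxycarbonyl)methyl member's at 12.5 kcal/mol in free energy: the (methoxycarbonyl)methyl member has the lower barrier, by 1.4 kcal/mol. With the change of the kind of energy the benzyl member's barrier moves by +1.1 kcal/mol and the (methoxycarbonyl)methyl member's by +1.9 kcal/mol: the gap (the (methoxycarbonyl)methyl member's barrier less the benzyl member's) goes from -2.2 kcal/mol to -1.4 kcal/mol and so moves by 0.8 kcal/mol. With 182 pairs of 134 reactions of this class counted, a barrier's move has a median size of 1.6 kcal/mol, a gap's move one of 0.3 kcal/mol, and eight of ten gaps move by no more than 0.6 kcal/mol; of the 117 pairs with a called gap in electronic energy the order is the same in free energy for 106, the other way round for none and too close to call for 11; this pair is one of those counted. Where a further pair of the class comes in, the gap in free energy is estimated as the gap in electronic energy, plus or minus 0.6 kcal/mol in eight cases of ten; a barrier by itself moves by 1.6 kcal/mol in the median, at least twice as far as a gap (0.3 kcal/mol); these numbers leave aside how near the harmonic treatment comes to the truth. With 0.8 kcal/mol, the move of this pair's gap lies beyond the allowance of 0.6 kcal/mol; the pair's order holds: the (methoxycarbonyl)methyl member has the lower barrier in electronic energy and in free energy.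

How often such an estimate holds was counted on some computed cases of the class; for further cases it may hold less often.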